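We start by writing the step on the board as drawn: `CC[C:4]#[N+:3][O-:6].CC(=O)N[C:8](C)=[CH2:5]>>CC[C:4]1=[N:3][O:6][CH2:5][C@:8]1(C)NC(C)=O`.

The forecaster thought at once of the price of this step: the straight carbon-nitrogen-oxygen chain would have to bend, and the two alkene carbons would have to pyramidalize. The forecaster reasoned that the overlap between the two molecules would pay back part of that price.

Let us name what we are looking at. The step drawn here, read from left to right, is a 1,3-dipolar cycloaddition of a nitrile oxide to an alkene. Partner A is `CC[C:4]#[N+:3][O-:6]`, which bears N3, C4 and O6, and partner B is `[CH2:5]=[C:8](C)NC(C)=O`, which bears C5 and C8. In the first molecule, N3 stands between C4 and O6, and C4 carries the ethyl group. In the second, C5 is a methylene end, while C8 carries a methyl group and the acetamido group. Two bonds form, C4-C8 and O6-C5, and the drawn product holds a ring of five atoms. C8-C5 drops to a single bond and C4-N3 drops to a double bond in the same step.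

Now back to the forecaster, who looked hard at that acetamido group. The forecaster reasoned that the amide nitrogen would push electron density onto C5. That should make C5 the nucleophilic end, and such an end would normally be expected to attack the electrophilic carbon C4. The forecaster argued that the drawn pairing would run the other way, with C5 going to O6 and C8 going to C4. It judged that pairing to be electronically mismatched. It also reasoned that building a quaternary centre at C8 against the ethyl-bearing C4 would add a further cost. The forecaster concluded that the barrier would stand above that of an addition free of these two penalties.

On the geometry, the two contacts should differ to some degree. C4-C8 should be the longer of the two, since it would join the less matched ends. O6-C5 should be somewhat shorter than is usual for the oxygen bond, because it would involve the nucleophilic carbon C5. The forecaster pictured a ring only partly formed, with both contacts still clear of their final values. The forecaster concluded that the transition state would be central.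

Now we turn to the calculation and begin with the shape of the path. The path has a single stage. The saddle point on it has a single imaginary frequency of 468i cm-1. C4-C8 makes up 60% of the stretching of the two forming bonds in the imaginary mode, and O6-C5 makes up 40% of the stretching of the two forming bonds in the imaginary mode.

Let us take the carbon-carbon contact, where the optimised structure has a C4-C8 distance of 2.21 Å at the transition state. The forecast of 2.25 Å for C4-C8 proved 0.04 Å too long, which counts as a hit. The finished ring has a C4-C8 distance of 1.54 Å at the product end of the path.

Next comes the carbon-oxygen contact, and the saddle point has an O6-C5 distance of 2.17 Å at the transition state. The forecast of 2.20 Å for O6-C5 proved 0.03 Å too long, which counts as a hit. Its counterpart in the ring is an O6-C5 distance of 1.43 Å at the product end of the path.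

We look next at the frontier orbitals of the separate molecules. Partner A has the HOMO of partner A at -6.8 eV at B3LYP-D3(BJ)/def2-SVP and the LUMO of partner A at 0.6 eV at B3LYP-D3(BJ)/def2-SVP. Partner B has the HOMO of partner B at -6.1 eV at B3LYP-D3(BJ)/def2-SVP and the LUMO of partner B at -0.2 eV at B3LYP-D3(BJ)/def2-SVP. Across the two molecules, the gap from the HOMO of partner A to the LUMO of partner B at B3LYP-D3(BJ)/def2-SVP, 6.6 eV, and the gap from the HOMO of partner B to the LUMO of partner A at B3LYP-D3(BJ)/def2-SVP, 6.7 eV, are about the same.

Energies are the next thing to go on the board. The setting, unless another is named: electronic energy, ωB97M-V/def2-TZVP//B3LYP-D3(BJ)/def2-SVP, the gas phase, with a barrier measured from the complex of the two partners. The whole step carries a reaction energy that comes to -33.5 kcal/mol between the minima at the two ends of the path, in electronic energy at ωB97M-V/def2-TZVP//B3LYP-D3(BJ)/def2-SVP in the gas phase.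

And how high is the pass on the way there? Keeping the structures of the saddle point and of the minima on both sides as B3LYP-D3(BJ)/def2-SVP gave them, the barrier in electronic energy above the complex of the two partners in the gas phase is 26.3 kcal/mol at B3LYP-D3(BJ)/def2-SVP, 25.3 kcal/mol at B3LYP/6-31G(d), 29.7 kcal/mol at M06-2X/6-31G(d), 25.6 kcal/mol at PBE0-D3(BJ)/def2-SVP and 28.6 kcal/mol at ωB97M-V/def2-TZVP. The blind forecast of 16.0 kcal/mol for the barrier in electronic energy above the complex of the two partners at ωB97M-V/def2-TZVP//B3LYP-D3(BJ)/def2-SVP in the gas phase proved 12.6 kcal/mol too low.

One question remains on the board: how far has the electronic structure moved at the saddle point? Bond orders are Wiberg bond orders in the IAO basis and charges are IAO charges, at B3LYP-D3(BJ)/def2-SVP. For the methylene end we set C5 with a charge of -0.37 e at the reactant end of the path beside C5 with a charge of -0.26 e at the transition state. Across the contact from it we have O6 with a charge of -0.41 e at the reactant end of the path beside O6 with a charge of -0.31 e at the transition state. At the substituted end of the alkene we write C8 with a charge of 0.13 e at the reactant end of the path beside C8 with a charge of 0.08 e at the transition state. Its partner carbon has C4 with a charge of 0.02 e at the reactant end of the path beside C4 with a charge of 0.03 e at the transition state.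

Now the bonds. The bond order of C4-C8 at the transition state, 0.32, and that of O6-C5, 0.30, are about the same. The bonds that the two molecules bring along stand at a bond order of 2.09 for C4-N3 at the transition state, a bond order of 1.53 for C8-C5 and a bond order of 1.37 for N3-O6. Then we measure the new bonds against the product. C4-C8 has covered 34% of the way to its product bond order at the transition state, and O6-C5 has covered 31% of the way to its product bond order. On average the two forming bonds stand at 33% of their change in bond order. The blind forecast that the transition state would be central does not hold: this is an early transition state.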